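Student: Which bonds change in this step, and how does the step stand within its class?

Tutor: Begin with the groups on the reacting atoms in `C[N:9]=[N+:5]=[N-:1].C[C:7](C)=[CH2:2]>>C[N:9]1[N:5]=[N:1][CH2:2][C:7]1(C)C`. As drawn, from left to right, this step is a 1,3-dipolar cycloaddition of an azide to an alkene. On the left, methyl azide is a chain of three nitrogens: N9 carries the methyl group, N5 in the middle bears the formal positive charge, and N1 at the end bears the formal negative charge. Beside it stands isobutene, where C7 carries two methyl groups and C2 is a methylene end. The right side is one uncharged molecule, a five-membered ring of N9, N5, N1, C2 and C7. Two bonds form: N9-C7 and N1-C2. C7-C2 drops to a single bond, and N9-N5 drops to a single bond. The one double bond of the ring joins N5 and N1.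

All energies are electronic energies in the gas phase; each reaction energy is taken between the separate, relaxed molecules of the two sides; both levels are run on one set of geometries, from B3LYP-D3(BJ)/def2-SVP. From B3LYP/def2-SVP to B3LYP-D3(BJ)/def2-SVP this step's reaction energy goes from -20.8 kcal/mol to -27.8 kcal/mol: a shift of -7.0 kcal/mol. Within the class, over 636 counted steps, shifts run from -9.2 kcal/mol to -6.0 kcal/mol in eight cases of ten, with a median of -7.5 kcal/mol; among those counted, this step lies inside that span. Given a further step of the class, take 7.5 kcal/mol off its reaction energy at B3LYP/def2-SVP to estimate the one at B3LYP-D3(BJ)/def2-SVP, allowing 1.7 kcal/mol (how far that span reaches from its median); it is the shift's spread that the margin measures: how near either level comes to the true value is another matter. This step by the rule: -20.8 kcal/mol less 7.5 kcal/mol comes to -28.3 kcal/mol, against -27.8 kcal/mol at B3LYP-D3(BJ)/def2-SVP, 0.5 kcal/mol away, inside the margin.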